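The question: how high is the barrier for the addition of `N#C[C:2]#[N+:5][O-:6]` to `CO/[CH:9]=[CH:7]/[N+](=O)[O-]`, and how far does that number differ from level to level?

In `N#C[C:2]#[N+:5][O-:6]` the reacting carbon C2 carries a cyano group and is triply bonded to N5, which carries O6. In `CO/[CH:9]=[CH:7]/[N+](=O)[O-]` each of the two alkene carbons carries one group: C9 a methoxy group and C7 a nitro group. The product `CO[C@@H:9]1[C:2](C#N)=[N:5][O:6][C@H:7]1[N+](=O)[O-]` shows that C2-C9 forms and O6-C7 forms. C9-C7 drops to a single bond, and C2-N5 is drawn triple in `N#C[C:2]#[N+:5][O-:6]` and double in `CO[C@@H:9]1[C:2](C#N)=[N:5][O:6][C@H:7]1[N+](=O)[O-]`. The methoxy-bearing C9 thus becomes the neighbour of C2, and the nitro-bearing C7 the neighbour of O6. The step drawn here, read from left to right, is a 1,3-dipolar cycloaddition of a nitrile oxide to an alkene.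

At the saddle point C2, N5, O6, C7 and C9 form a ring of five atoms. The calculation located the saddle point and the minima on both sides at B3LYP-D3(BJ)/def2-SVP, and M06-2X/6-311+G(d,p) and M06-2X/def2-TZVP enter as single points on those geometries. Two things remain open. What does each single-point level do to the barrier? And what are the barriers themselves?

Unless something else is named, an energy here is an electronic energy at B3LYP-D3(BJ)/def2-SVP in the gas phase, and a barrier is counted from the separated molecules. Taking the two single-point levels one basis set after the other, going from B3LYP-D3(BJ)/def2-SVP to M06-2X/6-311+G(d,p)//B3LYP-D3(BJ)/def2-SVP, in electronic energy in the gas phase, raises the barrier, counted from the separated molecules, by 4.5 kcal/mol. Next, going from B3LYP-D3(BJ)/def2-SVP to M06-2X/def2-TZVP//B3LYP-D3(BJ)/def2-SVP, in electronic energy in the gas phase, raises the barrier, counted from the separated molecules, by 7.0 kcal/mol.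

Now the barriers themselves. On the geometries optimised at B3LYP-D3(BJ)/def2-SVP, the saddle point's and those of the minima on both sides, the barrier in electronic energy above the separated molecules in the gas phase comes to 16.2 kcal/mol at B3LYP-D3(BJ)/def2-SVP, 20.7 kcal/mol at M06-2X/6-311+G(d,p) and 23.2 kcal/mol at M06-2X/def2-TZVP.

The reaction energies come in the same order of levels, with the geometry's own level at the head. The calculation arrives at a reaction energy in electronic energy between the separate, relaxed molecules of the two sides at B3LYP-D3(BJ)/def2-SVP in the gas phase that comes to -30.3 kcal/mol. The first single point yields a reaction energy in electronic energy between the separate, relaxed molecules of the two sides at M06-2X/6-311+G(d,p)//B3LYP-D3(BJ)/def2-SVP in the gas phase that comes to -39.7 kcal/mol. The second single point yields a reaction energy in electronic energy between the separate, relaxed molecules of the two sides at M06-2X/def2-TZVP//B3LYP-D3(BJ)/def2-SVP in the gas phase that comes to -37.0 kcal/mol.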